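Both channels begin from one molecule, `C[C:6](C)=[C:9](O)/[C:2](N)=[CH:1]\N`, a chain of four carbons. C6 carries two methyl groups and is double-bonded to C9, which bears the hydroxyl group. C9 is single-bonded to C2, which holds an amino group, and C2 is double-bonded to C1, which holds the second amino group and one hydrogen.

The fork lies in what C1 bonds to. In channel 2, written `C[C:6](C)=[C:9](O)/[C:2](N)=[CH:1]\N>>C[C:6]1(C)[C:9](O)=[C:2](N)[C@H:1]1N`, the two outer carbons of the chain join. C6-C1 forms, and a ring of four carbons results. In the drawn product C9-C6 drops to a single bond, C9-C2 rises to a double bond, and C2-C1 drops to a single bond. The product `CC1(C)C(O)=C(N)[C@H]1N` carries no formal charges.

In channel 1, written `CC(C)=[C:9](O)/[C:2](=[CH:1]\N)[NH2:8]>>CC(C)=[C:9](O)[CH:1](N)[C-:2]=[NH2+:8]`, the carbon C9 changes its partner. C9-C1 forms and C9-C2 breaks, with the three reacting atoms in a ring of three at the saddle point. In the drawn product C2-C1 drops to a single bond and C2-N8 rises to a double bond. The product `CC(C)=[C:9](O)[CH:1](N)[C-:2]=[NH2+:8]` is drawn with a negative formal charge on C2 and a positive one on N8.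

The forecaster reasoned that a shift of a carbon group between neighbouring atoms should be costly in a neutral molecule. It reasoned that the separated charges of that product would find no support from any surroundings in the gas phase. The forecaster thought that the ring closure would pay for its small ring, but that it would separate no charge. The forecaster judged that the amino and hydroxyl groups would feed electrons into the closing ring. The forecaster expected that channel 2 would have the lower barrier, by a clear margin.

Now the saddle points themselves. For the ring closure the calculation gives C6-C1 measuring 2.26 Å at the transition state of channel 2. For the shift it gives 1.76 Å for C9-C1 and 1.66 Å for C9-C2 at the transition state of channel 1. Before any word on how far the bonds have changed, a definition: by bond order is meant the Wiberg bond order in the IAO basis, by charge the IAO charge, at B3LYP-D3(BJ)/def2-SVP on the data set's geometries. On the two bonds to the shifting carbon: at the transition state of channel 1, C9-C1 is further along than C9-C2. On the position of each saddle point between its two sides: the transition state is central in both channels.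

For the energies a convention is needed: the level is B3LYP-D3/TZVP in the gas phase and the energies are given in electronic energy, unless something else is named; a barrier is counted from the reactant as the data set optimised it on its own. The energies are the RGD1 data set's own, at B3LYP-D3/TZVP; the set assigned each saddle point to its reaction with a trained classifier and reports no path followed from any of them at a DFT level; bond orders and charges are ours, at B3LYP-D3(BJ)/def2-SVP on the data set's geometries.

On which barrier stands where: the blind forecast that channel 2 would have the lower barrier holds: the barrier in electronic energy at B3LYP-D3/TZVP in the gas phase (above the reactant as the data set optimised it on its own) on channel 1, 59.9 kcal/mol, is higher than that on channel 2, 48.8 kcal/mol. According to the calculation, the barrier in electronic energy at B3LYP-D3/TZVP in the gas phase (above the reactant as the data set optimised it on its own) of channel 2 lies 11.1 kcal/mol below that of channel 1. On the size of the gap: the blind forecast of 15.0 kcal/mol for the gap by which channel 2 would lie below the other, both barriers taken in electronic energy at B3LYP-D3/TZVP in the gas phase (above the reactant as the data set optimised it on its own), came out 3.9 kcal/mol too large. The verdict of the calculation is that channel 2 is favoured over channel 1, of the channels that the data set holds from this reactant.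

The products differ as well, and the calculation finds that the reaction energy in electronic energy at B3LYP-D3/TZVP in the gas phase (between the molecules of the two sides, each as the data set optimised it on its own) on channel 2, 11.7 kcal/mol, is lower than that on channel 1, 38.8 kcal/mol.

What remains is the atom that both channels share as the receiving carbon, C1. At the saddle point of the shift the calculation puts a charge of -0.19 e on C2 at the transition state of channel 1 and a charge of 0.19 e on C9. For the ring closure it puts a charge of 0.01 e on C6 at the transition state of channel 2. Side by side for the shared carbon, the charge on C1 at the transition state of channel 1, 0.02 e, is more positive than that at the transition state of channel 2, -0.05 e. Does the charge on C1 go along with the barrier here?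

In this pair the lower barrier in electronic energy at B3LYP-D3/TZVP in the gas phase goes with the more negative charge on C1 at the transition state.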